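Which bonds have to be made and broken, and between which labelled atoms? Read them off the reaction: `CCC[C:3]([C:5](C)=[CH2:8])=[N+:6]=[N-:1]>>CCC[C:3]1=[C:5](C)[CH2:8][N:1]=[N:6]1`. The step drawn here, read from left to right, is a 1,5-electrocyclisation of a vinyldiazo compound to a 3H-pyrazole. What do you have on the left? An open chain in which C3 carries the diazo unit, with N6 as its central nitrogen and N1 as its terminal one. What must be made? One new bond, C8-N1, joins the terminal nitrogen to the methylene end of the vinyl unit. What must be broken? No atom leaves its partner here. C5-C3 rises to a double bond, and C8-C5 and C3-N6 each drop to a single bond. What do you have on the right? A five-membered ring of C3, C5, C8, N1 and N6, with a double bond between the two nitrogens. C3 bears the propyl chain, C5 the methyl group, and C8 two hydrogens. In the reactant N6 bears a formal positive charge and N1 a formal negative charge; in the product both are neutral. Nothing was optimised in a solvent model: the gas-phase geometries are kept, and the energy in such a model is computed on them as they are; every barrier is taken from the reactant at its lowest located minimum; barriers are told in electronic energy, at B3LYP-D3(BJ)/def2-SVP. This step's barrier stands at 24.5 kcal/mol in a conductor-like polarizable continuum model of acetonitrile and at 24.1 kcal/mol in the SMD (solvation model based on density) continuum model of acetonitrile: the change of model shifts the barrier by -0.4 kcal/mol. Taking the 97 counted steps of the class together, the same change of model shifts the barrier by -0.6 kcal/mol in the median, and by -0.7 kcal/mol to -0.3 kcal/mol in eight of ten; this step belongs to those counted and lies within that span. As for a further step of this class, the barrier in the conductor-like model of acetonitrile less 0.6 kcal/mol serves as the estimate of the one in the SMD model of acetonitrile, plus or minus 0.3 kcal/mol (so far does the span reach from its median); such a margin leaves each model's own error aside. With this step's own numbers the rule reads 24.5 kcal/mol less 0.6 kcal/mol, or 23.9 kcal/mol; the barrier computed in the SMD model of acetonitrile is 24.1 kcal/mol, a distance of 0.2 kcal/mol, inside the margin; without the 0.6 kcal/mol of the rule the gap is 0.4 kcal/mol.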